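In `C/[CH:5]=[CH:6]/[CH:7]=[O:4].CS[CH:2]=[CH2:9]>>CS[C@H:2]1[O:4][CH:7]=[CH:6][C@@H:5](C)[CH2:9]1`, C2 carries a methylthio group and is doubly bonded to the methylene carbon C9, while C5 carries a methyl group and is doubly bonded to C6, which is joined to the carbonyl carbon C7 and its oxygen O4. As drawn, from left to right, this step is a hetero-Diels-Alder reaction of a heterodiene with an alkene. Two bonds form, C5-C9 and O4-C2, and the product is a ring of six atoms with O4 between C2 and C7. Each of C7-O4, C5-C6 and C9-C2 drops to a single bond, and C6-C7 rises to a double bond. The transition state is endo, with the reacting atoms in a ring of six atoms.

The forecaster judged the alkene only modestly activated and the aldehyde only a modest heterodiene. It reasoned that the conformation needed by the aldehyde would cost a little, and it expected the barrier to reflect all three points. The forecaster reasoned that two pi bonds would become two sigma bonds, one of them a carbon-oxygen bond, and that an enol ether would form. It expected the lost conjugation of the aldehyde and the penalty of forming a ring to temper that gain, and it expected a clearly exothermic step.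

The question now is how high the saddle point lies. What follows is electronic energy at ωB97M-V/def2-TZVP on geometries from B3LYP-D3(BJ)/def2-SVP in the gas phase, with each barrier counted from the separated molecules, wherever nothing else is named. The calculation gives a barrier that comes to 17.9 kcal/mol in electronic energy above the separated molecules at ωB97M-V/def2-TZVP//B3LYP-D3(BJ)/def2-SVP in the gas phase. On the height of the climb, the blind forecast of 23.0 kcal/mol for the barrier in electronic energy above the separated molecules at ωB97M-V/def2-TZVP//B3LYP-D3(BJ)/def2-SVP in the gas phase lies 5.1 kcal/mol over the calculated value.

The two molecules also form a complex, the minimum at the reactant end of the path. Counted from that complex, the same saddle point has a barrier that comes to 21.9 kcal/mol in electronic energy above the complex of the two partners at ωB97M-V/def2-TZVP//B3LYP-D3(BJ)/def2-SVP in the gas phase. The gap between the two zeros can also be read at the level of the geometries. Counted from the complex of the two partners the barrier in electronic energy at B3LYP-D3(BJ)/def2-SVP in the gas phase is 7.3 kcal/mol higher than counted from the separated molecules. One caution: in a basis of this size each partner borrows the other's basis functions once the two are close, which lowers the complex and the transition state by a few kcal/mol against the separated molecules (basis-set superposition).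

The structures can stay fixed while the level of theory changes. One set of structures, the saddle point and the minima on both sides as optimised at B3LYP-D3(BJ)/def2-SVP, gives a barrier in electronic energy above the separated molecules in the gas phase of 10.6 kcal/mol at B3LYP-D3(BJ)/def2-SVP, 7.9 kcal/mol at PBE0-D3(BJ)/def2-SVP, 14.8 kcal/mol at ωB97X-D/def2-SVP and 17.9 kcal/mol at ωB97M-V/def2-TZVP. Set against the geometry's own level, in electronic energy in the gas phase, the change from B3LYP-D3(BJ)/def2-SVP to PBE0-D3(BJ)/def2-SVP//B3LYP-D3(BJ)/def2-SVP lowers the barrier, counted from the separated molecules, by 2.7 kcal/mol. In the same comparison, in electronic energy in the gas phase, the change from B3LYP-D3(BJ)/def2-SVP to ωB97X-D/def2-SVP//B3LYP-D3(BJ)/def2-SVP raises the barrier, counted from the separated molecules, by 4.2 kcal/mol.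

The step ends with a reaction energy that comes to -25.2 kcal/mol in electronic energy between the minima at the two ends of the path at ωB97M-V/def2-TZVP//B3LYP-D3(BJ)/def2-SVP in the gas phase. It also has a reaction energy that comes to -21.2 kcal/mol in electronic energy between the minima at the two ends of the path at B3LYP-D3(BJ)/def2-SVP in the gas phase. It further has a reaction energy that comes to -28.3 kcal/mol in electronic energy between the separate, relaxed molecules of the two sides at ωB97M-V/def2-TZVP//B3LYP-D3(BJ)/def2-SVP in the gas phase. The blind forecast of -20.0 kcal/mol for the reaction energy in electronic energy between the separate, relaxed molecules of the two sides at ωB97M-V/def2-TZVP//B3LYP-D3(BJ)/def2-SVP in the gas phase lies 8.3 kcal/mol over the calculated value.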